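In `COC(=O)c1ccc([C@H:3]2[CH:1]=[C:5](C(F)(F)F)[O:4]2)cc1>>COC(=O)c1ccc(/[CH:3]=[CH:1]/[C:5](C(F)(F)F)=[O:4])cc1`, O4-C3 breaks, O4-C5 rises to a double bond, C1-C3 rises to a double bond and C5-C1 drops to a single bond, and no bond forms between atoms that were apart. The starting molecule is built on a four-membered ring of one oxygen and three carbons, with one carbon-carbon double bond inside the ring. Its saturated ring carbon, C3, is a stereocentre and carries one hydrogen and a benzene ring. That benzene ring holds a methyl ester group in the position para to C3. C1, the neighbour of C3 in the ring, bears one hydrogen. C5, the other carbon of the ring double bond, bears a trifluoromethyl group and the ring oxygen O4, the atom that links C5 to C3. The product is an open chain with no four-membered ring. O4 is now a carbonyl oxygen on C5, beside the trifluoromethyl group. C3 and C1 each bear one hydrogen, and the benzene ring on C3 and the carbonyl carbon C5 on C1 stand trans across their new double bond. C3 is no longer a stereocentre. A card (a summary in numbers, counted over reactions of one class) of this reaction's class rests on 54 reactions that we have computed ourselves; each is, as drawn, a four-electron ring opening of a 2H-oxete; all of them start from a 2H-oxete with a group at position 2, the saturated carbon, a 3-methyl or 4-methyl-2H-oxete with a group at position 2, a 2-methyl-2H-oxete with a group at position 3 or 4, or a 2H-oxete with a trifluoromethyl group at position 4 and a group at position 2; for each the path counted is the one that forms the new stereogenic double bond in the (E) form. All energies here are electronic, at ωB97M-V/def2-TZVP//B3LYP-D3(BJ)/def2-SVP in the gas phase, and a barrier is measured from the minimum at the reactant end of the path. The card's median barrier is 21.2 kcal/mol, and eight of ten of its barriers lie between 15.2 kcal/mol and 27.5 kcal/mol. Estimating each member by the median of all the others gives a mean absolute error of 3.9 kcal/mol, and 31% of the members come out within two kcal/mol. The other members' median gives this reaction 21.3 kcal/mol. The barrier that the calculation finds for this reaction is 20.2 kcal/mol. The range of eight in ten of the card's barriers has this one inside it. At 1.1 kcal/mol too high, the estimate's miss is smaller than the card's mean error of 3.9 kcal/mol. At the saddle point, in eight of ten of the card's reactions O4-C3 measures between 1.96 Å and 2.01 Å; the card's estimate is 1.98 Å, the calculated length 1.98 Å.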